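`CC(=O)/[CH:5]=[N+:3](/C)[O-:9].C[C:2](CO)=[CH2:8]`

Let us begin at the board with what the drawing hands us. On the nitrone, C5 carries one hydrogen and an acetyl group, so a carbonyl carbon stands right next to a reacting atom. N3 bears a methyl group and the formal positive charge, and O9, bonded to N3, bears the formal negative charge. On the alkene, C2 carries a methyl group and a hydroxymethyl group, and C8 is a methylene end with only its two hydrogens.

Here is the whole step as we draw it, with labels on the reacting atoms: `CC(=O)/[CH:5]=[N+:3](/C)[O-:9].C[C:2](CO)=[CH2:8]>>CC(=O)[C@H:5]1[N:3](C)[O:9][CH2:8][C@@:2]1(C)CO`.

The step drawn here, read from left to right, is a 1,3-dipolar cycloaddition of a nitrone to an alkene.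

Reading across the arrow, we see two bonds form, C5-C2 and O9-C8. C5-N3 drops to a single bond, and C2-C8 drops to a single bond. N3 keeps its bond to O9, so C5, N3, O9, C8 and C2 close into a ring of five atoms. In the drawn product, the acetyl group stands on C5, and the methyl and hydroxymethyl groups both stand on C2. The transition state we follow is endo, with the methyl group as the reference group, and s-trans at the carbonyl group on C5.

Before we walk along the path, we fix our terms. The setting, unless another is named: electronic energy, B3LYP-D3(BJ)/def2-SVP, the gas phase, with a barrier measured from the complex of the two partners. The charges are IAO charges and the bond orders are of Wiberg's kind, in the IAO basis.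

Our eyes stay on two pairs of atoms: C5 and C2, and O9 and C8. For these pairs, the point at 2% of the stretch of the path in which the bonds change has an electronic energy at B3LYP-D3(BJ)/def2-SVP in the gas phase of 8.8 kcal/mol above the complex of the two partners, with 2.80 Å for C5-C2 (bond order 0.04), 2.50 Å for O9-C8 (0.07).

Along the path, at C5-C2 and O9-C8, the point at 50% of that stretch has an energy of 21.4 kcal/mol, with 2.25 Å for C5-C2 (bond order 0.35), 2.02 Å for O9-C8 (0.41).

Where does the transition state lie? The transition state comes at 52% of the stretch of the path in which the bonds change.

How high does it stand? The climb comes out as a barrier of 21.5 kcal/mol above the complex of the two partners, in electronic energy at B3LYP-D3(BJ)/def2-SVP in the gas phase. Beside it stands a barrier of 24.3 kcal/mol above the complex of the two partners, in electronic energy at ωB97M-V/def2-TZVP//B3LYP-D3(BJ)/def2-SVP in the gas phase.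

How far have the bond changes come at this saddle point? Judged by how far the bond changes have come at the transition state, 42% on average (under 40% early, over 60% late), the transition state is central; the per cent of the stretch says where it lies on the way, which is another measure. Along the path the bonds change in one stage.

Still, the point at 50% of the stretch of the path in which the bonds change is not the path's end: its energy stands 35.4 kcal/mol above the minimum at the product end of the path. The step carries a -14.0 kcal/mol reaction energy between the minima at the two ends of the path, in electronic energy at B3LYP-D3(BJ)/def2-SVP in the gas phase.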